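In `CC/[N:8]=[C:7](\c1ccoc1)[N:4](C)[C:5](C)=O>>CC[N:8](/[C:7](c1ccoc1)=[N:4]/C)[C:5](C)=O`, the bond to be made is C5-N8 and the bond to be broken is C5-N4. The step drawn here, read from left to right, is a 1,3-shift of an acyl group between the two nitrogens of an amidine.

The reactant `CC/[N:8]=[C:7](\c1ccoc1)[N:4](C)[C:5](C)=O` is built around C7, which is bonded to three atoms: N8, N4 and a carbon of a five-membered furan ring. That ring carbon is the position beta to the ring oxygen. C7 is joined to N8 by a double bond and to N4 by a single bond. N8 carries one further substituent, an ethyl group. N4 carries two further substituents, a methyl group and an acetyl group, and all three of its bonds go to carbon. The carbonyl carbon of the acetyl group is C5, which bears a methyl group and a doubly bonded oxygen in addition to its bond to N4. Neither species bears a formal charge. N4 and N8 are both attached to C7, so the two nitrogens that exchange the acetyl group are separated by one carbon. The furan ring, the ethyl group and the methyl group on N4 stay on their atoms, and C5 keeps its methyl group and its oxygen. Across the step, N4-C7 rises to a double bond and C7-N8 drops to a single bond. The product `CC[N:8]([C:5](C)=O)/[C:7](=[N:4]/C)c1ccoc1` has C5-N8 as its new bond: N8 now bears the ethyl group, the acetyl group and C7, all through single bonds, while N4 now bears its methyl group and a double bond to C7.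

Barriers from the reactant at its lowest located minimum, in electronic energy, in the gas phase, on geometries optimised at B3LYP-D3(BJ)/def2-SVP. Between B3LYP/def2-SVP and B3LYP-D3(BJ)/def2-SVP this step's barrier moves by +1.0 kcal/mol: from 28.1 kcal/mol to 29.1 kcal/mol. Over 68 steps of the class, computed alike, that change has a median of -0.2 kcal/mol; its middle eight tenths run from -1.0 kcal/mol to +0.8 kcal/mol: this step lies over the upper end of that span. Between B3LYP/def2-SVP and B3LYP-D3(BJ)/def2-SVP the class's median move is small, -0.2 kcal/mol: on a next step of this class computed alike it is the allowance that counts: 1.0 kcal/mol around the barrier at B3LYP/def2-SVP with the median added, as in eight of ten or more of these steps. This step's own sum, 27.9 kcal/mol, misses its barrier at B3LYP-D3(BJ)/def2-SVP by 1.2 kcal/mol: more than the allowance; without the median added the miss is 1.0 kcal/mol; this step is itself among the 68 steps counted.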